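The groups at the reacting atoms can be read off the reaction as drawn: `O=c1o[cH:3][cH:9][cH:8][cH:4]1.O=[N+]([O-])c1ccc([C:1]#[CH:2])cc1>>O=C1O[C@@H:3]2[CH:9]=[CH:8][C@H:4]1[CH:2]=[C:1]2c1ccc([N+](=O)[O-])cc1`. The step drawn here, read from left to right, is a Diels-Alder reaction of a 2-pyrone with an alkyne. The pyrone `O=c1[cH:4][cH:8][cH:9][cH:3]o1` is a six-membered ring of five carbons and one oxygen, and the carbon next to that oxygen carries the carbonyl group, which makes the ring a cyclic ester. The other four ring carbons run C3, C9, C8, C4, and each bears one hydrogen. C3, at one end of this chain, is bonded to the ring oxygen. C4, at the other end, is bonded to the carbonyl carbon. The ester group thus links the two reacting ends of the diene. The alkyne `[CH:2]#[C:1]c1ccc([N+](=O)[O-])cc1` is terminal: C2 bears one hydrogen, and C1 bears a phenyl ring with a nitro group at its para position.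

Two bonds form between the partners. C4-C2 joins the end next to the carbonyl carbon to the alkyne carbon that bears hydrogen, and C3-C1 joins the end next to the ring oxygen to the alkyne carbon that bears the phenyl ring. Within the pyrone, C4-C8 and C9-C3 drop to single bonds, and C8-C9 rises to a double bond. C2-C1, a triple bond in the alkyne, becomes a double bond. The product is a bicyclic lactone with a new six-membered carbocycle, made up of C3, C9, C8, C4, C2 and C1, and the ester group spans C3 and C4 as a bridge. C3 and C4 are now saturated bridgehead carbons, each with its hydrogen, while C1 holds the nitrophenyl ring and C2 its hydrogen on the new double bond.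

Geometries from B3LYP-D3(BJ)/def2-SVP; on them electronic energies in the gas phase, barriers from the separated molecules. Between B3LYP-D3(BJ)/def2-SVP and B3LYP-D3(BJ)/def2-TZVP this step's barrier moves by +3.1 kcal/mol: from 18.7 kcal/mol to 21.8 kcal/mol. For that change the class's median is +3.7 kcal/mol over 77 steps computed alike; eight of ten lie between +3.1 kcal/mol and +4.6 kcal/mol; this step lies at the lower edge of that span. The barrier at B3LYP-D3(BJ)/def2-SVP with the class's median added came within 0.9 kcal/mol of the barrier at B3LYP-D3(BJ)/def2-TZVP in eight of ten or more of these steps: allow for as much on a next step of the class. For this step too the sum came within the allowance: 22.4 kcal/mol, 0.6 kcal/mol from its barrier at B3LYP-D3(BJ)/def2-TZVP; with nothing added the two barriers lie 3.1 kcal/mol apart; this step is one of the 77 steps counted.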